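Notes to self on the ylide and alkyne series, starting from what is drawn. The ylide `[CH2-:5]/[N+:3](C)=[CH:1]\c1ccc([N+](=O)[O-])cc1` is identical in all four members. Its C1 carries one hydrogen and the aryl ring with the nitro group, N3 carries a methyl group, and C5 is a bare methylene end. Only the alkyne partner changes. In the bromo member it is `C#CBr`, in the chloro member `C#CCl`, in the methyl member `C#CC` and in the trifluoromethyl member `C#CC(F)(F)F`.

The whole reaction, drawn for the bromo member: `C/[N+:3]([CH2-:5])=[CH:1]/c1ccc([N+](=O)[O-])cc1.Br[C:9]#[CH:8]>>C[N:3]1[CH2:5][CH:8]=[C:9](Br)[C@@H:1]1c1ccc([N+](=O)[O-])cc1`. Two bonds form, C1-C9 and C5-C8. The product `C[N:3]1[CH2:5][CH:8]=[C:9](Br)[C@@H:1]1c1ccc([N+](=O)[O-])cc1` has a five-membered ring containing one nitrogen. C8 and C9 are triple-bonded in the alkyne and double-bonded in the product, while C1 and N3 are double-bonded in the ylide and single-bonded in the product.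

The varied group sits directly on a reacting atom, C9, and C9 is the carbon that joins C1, the ylide carbon with the aryl ring. C8 keeps its hydrogen in every member. Two groupings can be read off the drawings. The bromo and chloro members put a halogen atom straight on C9. The methyl and trifluoromethyl members put a carbon there, bearing three hydrogens in one case and three fluorines in the other.

Before any numbers, here is what a forecaster expected from the structures alone. The forecaster reasoned that the ylide would act as the donor toward a simple alkyne. The barrier should then depend mainly on how well the alkyne takes up electrons. The forecaster judged that the trifluoromethyl group would be the strongest acceptor of the four, and that this member should have the lowest barrier. The forecaster thought that bromine and chlorine would activate the alkyne less, withdrawing inductively while pushing electrons back. Between these two, the forecaster expected that bromine would be the better acceptor and would give the smaller barrier. The methyl group should donate into the triple bond and should leave its member with the highest barrier of the four.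

Now the energies. The setting, unless another is named: electronic energy, ωB97M-V/def2-TZVP//B3LYP-D3(BJ)/def2-SVP, the gas phase, with a barrier measured from the separated molecules. On the four barriers, the blind forecast that the barriers would rise in the order the trifluoromethyl member, the bromo member, the chloro member and the methyl member holds as far as the calculation tells them apart: in rising order of the barrier in electronic energy above the separated molecules at ωB97M-V/def2-TZVP//B3LYP-D3(BJ)/def2-SVP in the gas phase: the trifluoromethyl member, -2.2 kcal/mol; the bromo member, 1.4 kcal/mol, and the chloro member, 2.0 kcal/mol, about the same; the methyl member, 4.3 kcal/mol. The calculation puts the spread across the series at a range of 6.5 kcal/mol between the lowest and the highest value of the barrier in electronic energy above the separated molecules at ωB97M-V/def2-TZVP//B3LYP-D3(BJ)/def2-SVP in the gas phase in the series. Next to it stands a range of 5.7 kcal/mol between the lowest and the highest value of the barrier in electronic energy above the separated molecules at B3LYP-D3(BJ)/def2-SVP in the gas phase in the series.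

What else changes from member to member? The reaction energy is the obvious place to start. In rising order of the reaction energy in electronic energy between the separate, relaxed molecules of the two sides at ωB97M-V/def2-TZVP//B3LYP-D3(BJ)/def2-SVP in the gas phase: the chloro member, -91.1 kcal/mol, and the trifluoromethyl member, -91.1 kcal/mol, and the bromo member, -90.5 kcal/mol, about the same; the methyl member, -83.1 kcal/mol.

Next question: how far have the new bonds come at the saddle point? By bond order is meant the Wiberg bond order in the IAO basis, by charge the IAO charge, at B3LYP-D3(BJ)/def2-SVP. The transition state is early in all four members. Member by member, the two forming bonds have made 18% of their change in bond order on average at the transition state of the bromo member, and the two forming bonds have made 18% of their change in bond order on average at the transition state of the chloro member. Then the two forming bonds have made 22% of their change in bond order on average at the transition state of the methyl member, and the two forming bonds have made 18% of their change in bond order on average at the transition state of the trifluoromethyl member.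

How evenly do the two bonds change? In rising order of the synchronicity at the transition state: the methyl member, 0.73; the trifluoromethyl member, 0.86, and the bromo member, 0.87, and the chloro member, 0.88, about the same. One member has a fact of its own here: C5-C8 and C1-C9 are about equally far along at the transition state of the chloro member.

Last quantity: charge, one atom at a time, beginning with the alkyne carbon that bears the varied group. In rising order of the charge on C9 at the transition state: the bromo member, -0.20 e; the chloro member, -0.14 e, and the trifluoromethyl member, -0.14 e, about the same; the methyl member, -0.03 e. For its neighbour, in rising order of the charge on C8 at the transition state: the chloro member, -0.26 e, and the methyl member, -0.26 e, and the bromo member, -0.25 e, about the same; the trifluoromethyl member, -0.19 e.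

Over to the ylide carbons. The bromo member has C1 with a charge of -0.13 e at the transition state of the bromo member and C5 with a charge of -0.24 e. The chloro member has C1 with a charge of -0.13 e at the transition state of the chloro member and C5 with a charge of -0.24 e. The methyl member has C1 with a charge of -0.14 e at the transition state of the methyl member and C5 with a charge of -0.22 e. The trifluoromethyl member has C1 with a charge of -0.12 e at the transition state of the trifluoromethyl member and C5 with a charge of -0.26 e.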